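`C[CH:3]=[N+:2]=[N-:6].C[C:8](C)=[CH:7]C=O`

Which bonds change in the ring of five atoms C3, N2, N6, C8 and C7 when the two molecules of this step become one?

The step as drawn is `C[CH:3]=[N+:2]=[N-:6].C[C:8](C)=[CH:7]C=O>>C[C@H:3]1[N:2]=[N:6][C:8](C)(C)[C@@H:7]1C=O`. As drawn, from left to right, this step is a 1,3-dipolar cycloaddition of a diazo compound to an alkene.

The diazo compound is diazoethane, `C[CH:3]=[N+:2]=[N-:6]`. C3 is its carbon end and bears one methyl group and one hydrogen. N2 is the central nitrogen, with the formal positive charge, and N6 is the terminal nitrogen, with the formal negative charge. The alkene is an unsaturated aldehyde, `C[C:8](C)=[CH:7]C=O`. C8 bears two methyl groups, and C7 bears one hydrogen and the aldehyde group. The product, `C[C@H:3]1[N:2]=[N:6][C:8](C)(C)[C@@H:7]1C=O`, is one neutral ring compound that contains all five of these atoms.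

Two bonds form. C3-C7 joins the carbon end of the diazo compound to the alkene carbon with the aldehyde group, and N6-C8 joins the terminal nitrogen to the alkene carbon with the two methyl groups. No bond is gone entirely on the product side. C3-N2 drops to a single bond, and C7-C8 drops to a single bond. N2 and N6 carry no formal charge on the product side. C3 and C7 are drawn as stereocentres in the product.

The class is one in which two molecules become one; energies, geometries and harmonic frequencies alike come from B3LYP-D3(BJ)/def2-SVP, gas phase; each reaction energy is the difference between the separate, relaxed molecules of the two sides: what the product side has, less what the reactant side has. A correction of +4.7 kcal/mol leads from this step's reaction energy of -31.4 kcal/mol in electronic energy to -26.7 kcal/mol with zero-point energy. Every vibration keeps some energy even at absolute zero, its zero-point energy; two molecules end as one, so free motion has turned into further vibrations, and the product side holds more zero-point energy. Whatever the class, over 22,029 computed steps in which two molecules become one, the largest with 28 non-hydrogen atoms, the median correction is +4.5 kcal/mol, four in five from +3.4 kcal/mol to +5.6 kcal/mol; without a class to go by, the estimate is the electronic reaction energy plus 4.5 kcal/mol, give or take 1.1 kcal/mol. That margin comes from the classes counted, most of them cycloadditions, and holds less often outside them. Narrowed to this class (719 counted steps) the median correction is +4.9 kcal/mol and four in five fall between +4.1 kcal/mol and +5.6 kcal/mol; the step told here stands inside that range. To estimate the reaction energy with zero-point energy of a further step of this class, add 4.9 kcal/mol to its electronic reaction energy and allow 0.8 kcal/mol, that range's farthest reach from its median; both margins are on the correction between the two kinds of energy, neither on the level's own error. For this step the count of molecules alone leads to -26.9 kcal/mol, the calculation to -26.7 kcal/mol: a gap of 0.2 kcal/mol, inside the count's margin of 1.1 kcal/mol. The class's rule yields -31.4 kcal/mol plus 4.9 kcal/mol, that is -26.5 kcal/mol, and leaves 0.2 kcal/mol to the computed -26.7 kcal/mol: inside the class's margin of 0.8 kcal/mol; here the two rules come equally near. B3LYP-D3(BJ)/def2-SVP puts this step's electronic reaction energy too high: on the same geometries ωB97M-V/def2-TZVP gives -39.8 kcal/mol.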